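Bonds to make in `[CH:6]#[N+:5][O-:7].C[C:2](C(F)(F)F)=[O:4]>>C[C@@:2]1(C(F)(F)F)[O:7][N:5]=[CH:6][O:4]1`: C6-O4 and O7-C2, both new. O4-C2 drops to a single bond, and C6-N5 goes from the drawn triple bond to a double bond. The five ring atoms of the product are C2, O7, N5, C6 and O4.

Now the one change, and note to self: keep the two reactions side by side at every point. In `[CH:6]#[N+:5][O-:7]` the atom C6 bears hydrogen, in `C[C:6]#[N+:5][O-:7]` it bears a methyl group, and the other molecule, `CC(=O)C(F)(F)F`, is the same in both reactions. The products are `C[C@:2]1(C(F)(F)F)[O:4][CH:6]=[N:5][O:7]1` and `C[C:6]1=[N:5][O:7][C@@:2](C)(C(F)(F)F)[O:4]1`. The varied group sits directly on C6, an atom that gains a bond. O7 stands at the other end of the same molecule, past N5.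

Questions to carry along. How high is the barrier in each member? Does the new bond at C6 differ between the members, and does O7-C2 at the other end differ as well? What sits on C6 in the way of charge, and where does the step end?

Energies next. Unless something else is named, an energy here is an electronic energy at ωB97M-V/def2-TZVP on geometries from B3LYP-D3(BJ)/def2-SVP in the gas phase, and a barrier is counted from the separated molecules. In the calculation, from the hydrogen member to the methyl member the barrier in electronic energy above the separated molecules at ωB97M-V/def2-TZVP//B3LYP-D3(BJ)/def2-SVP in the gas phase goes down by 5.6 kcal/mol, from 12.4 kcal/mol to 6.8 kcal/mol.

On to the two saddle points, one bond at a time. In both members the reacting atoms form a ring of five atoms there. Bond orders are Wiberg bond orders in the IAO basis and charges are IAO charges, at B3LYP-D3(BJ)/def2-SVP. The bond to ask about now is C6-O4, at the atom that carries the group. In the optimised structures, C6-O4 at the transition state of the hydrogen member, 1.97 Å, is shorter than that bond at the transition state of the methyl member, 2.01 Å. And O7-C2, at the other end of the closing ring? Here O7-C2 at the transition state of the methyl member, 2.05 Å, is shorter than that bond at the transition state of the hydrogen member, 2.11 Å.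

How do the two new bonds stand against each other inside one member? C6-O4 at the transition state of the hydrogen member, 1.97 Å, is shorter than O7-C2, 2.11 Å, and O7-C2 and C6-O4 are about equally far along at the transition state of the hydrogen member. Turning to the methyl member, C6-O4 at the transition state of the methyl member, 2.01 Å, is shorter than O7-C2, 2.05 Å. Where on the path do these saddle points sit? The transition state is early in both members.

Charge next, on the two atoms of C6-O4. The charge on C6 at the transition state of the methyl member, 0.20 e, is more positive than that at the transition state of the hydrogen member, 0.02 e. At the oxygen end of that bond, the charge on O4 at the transition state of the methyl member, -0.44 e, is more negative than that at the transition state of the hydrogen member, -0.40 e. For the other pair of reacting atoms, the two members are about the same in the charge on O7 and the charge on C2, all at the transition state.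

Then the finished ring, where the step ends: the reaction energy in electronic energy between the separate, relaxed molecules of the two sides at ωB97M-V/def2-TZVP//B3LYP-D3(BJ)/def2-SVP in the gas phase for the hydrogen member, -41.4 kcal/mol, is higher than that for the methyl member, -44.2 kcal/mol.

Last, the barriers once more in the calculation: the barrier in electronic energy above the separated molecules at B3LYP-D3(BJ)/def2-SVP in the gas phase for the methyl member, 5.3 kcal/mol, is lower than that for the hydrogen member, 10.3 kcal/mol.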